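On the left stands `C/[N:9]=[C:6](\C(F)(F)F)[O:7][c:4]1ccc([N+](=O)[O-])cc1`: a trifluoromethyl group sits on C6, a methyl group sits on N9, and the ring carbon C4 has a nitro group on the carbon across the benzene ring from it. On the right stands `C[N:9]([C:6](C(F)(F)F)=[O:7])[c:4]1ccc([N+](=O)[O-])cc1`.

The step drawn here, read from left to right, is a Chapman rearrangement.

The left-hand molecule is an imidate. C6 carries a double bond to N9 and a single bond to O7, and O7 joins C6 to the benzene ring at C4. As drawn, the methyl group on N9 stands on the same side of that double bond as the trifluoromethyl group, across from O7. N9 has no bond to the ring on this side of the arrow. The right-hand molecule is a tertiary amide, in which C6 is the carbonyl carbon, O7 the carbonyl oxygen and N9 the amide nitrogen. The two molecules are isomers, with the same atoms on each side of the arrow. One new bond appears on the product side: C4-N9 forms, joining the ring carbon to the nitrogen. One bond is gone: C4-O7 breaks, parting the ring from the oxygen. The two remaining changes are at C6, and neither of them makes or removes a link between atoms. C6-N9 drops to a single bond. O7-C6 rises to a double bond.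

Both reaction energies are differences between the reactant and the product, each at its lowest located minimum, product side less reactant side; the geometries, the harmonic frequencies and the energies all come from one level, B3LYP-D3(BJ)/def2-SVP in the gas phase; throughout this class one molecule becomes another; free energies are for ideal gases at 298.15 K, each species at 1 atm. The electronic reaction energy of this step, -19.8 kcal/mol, becomes -19.1 kcal/mol in free energy: the correction amounts to +0.7 kcal/mol. The entropy term alone comes to +0.4 kcal/mol: as many molecules leave as entered, and what changes is mostly vibration; zero-point energy and thermal enthalpy make up the other +0.3 kcal/mol of the correction. Taking every class together, over 14,077 computed steps in which one molecule becomes another, none larger than 26 non-hydrogen atoms, the corrections have their median at 0.0 kcal/mol; -1.7 kcal/mol to +2.8 kcal/mol holds four in five; so a step of no known class is estimated by its electronic reaction energy unchanged, with 2.8 kcal/mol as the margin. The 151 steps counted for this class have their median correction at +1.0 kcal/mol, and four in five of the corrections lie between +0.4 kcal/mol and +1.9 kcal/mol; the step told here stands inside that range. For a further step of the class: add 1.0 kcal/mol to its electronic reaction energy to obtain the one in free energy; margin 0.9 kcal/mol (how far that range reaches from its median); neither margin says how accurate a reaction energy is at this level: each measures the spread of the correction. On this step the coarser rule adds nothing: -19.8 kcal/mol against -19.1 kcal/mol computed, 0.7 kcal/mol apart, inside the coarser rule's margin of 2.8 kcal/mol. Worked with the class's median, -19.8 kcal/mol plus 1.0 kcal/mol comes to -18.8 kcal/mol, 0.3 kcal/mol from the computed -19.1 kcal/mol, inside the class's margin of 0.9 kcal/mol; on this step the class's rule is the closer of the two.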